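`COC(C[C:9](C)([CH3:6])[Se@:4](C)=[O:3])OC>>COC(C[C:9](C)=[CH2:6])OC.C[Se:4][OH:3]`

`C[Se@:4](=[O:3])[C:9](C)(Cc1c(F)c(F)c(F)c(F)c1F)[CH3:6]>>C[Se:4][OH:3].C[C:9](Cc1c(F)c(F)c(F)c(F)c1F)=[CH2:6]`

The two reactions drawn here belong to one class: read from left to right, each is a selenoxide syn elimination.

The single change between the two structures is the group carried by one methylene carbon: a dimethoxymethyl group in the dimethoxymethyl member, a pentafluorophenyl ring in the pentafluorophenyl member. The rest of the drawing is common to both. Each reactant has a quaternary carbon, C9, bonded to selenium Se4, to the methyl carbon C6, to a second methyl group and to that methylene carbon. H6 is one of the three hydrogens on C6. Se4 carries O3 and a methyl group of its own. The group of the dimethoxymethyl member is a carbon bearing one hydrogen and two methoxy groups; that of the pentafluorophenyl member is a benzene ring with five fluorine atoms, joined through its remaining ring carbon.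

In both reactions H6 passes from C6 to O3: H6-O3 forms and H6-C6 breaks. C9-Se4 breaks in the same step, Se4-O3 drops to a single bond, and C6-C9 rises to a double bond. The changed group is bonded to none of the atoms H6, O3, Se4, C6 and C9; the methylene carbon separates it from C9. Each reaction gives two molecules. One is a terminal alkene, with C6 as its methylene end and C9 bearing the methyl group and the methylene carbon with the changed group. The other, common to both reactions, is a small selenium compound in which Se4 keeps its methyl group and is bonded to O3, and O3 carries the former H6.

The energies at both levels rest on the geometries optimised at B3LYP-D3(BJ)/def2-SVP; all barriers here are electronic energies in the gas phase; the zero of both barriers is the reactant at its lowest located minimum; which barrier is the lower is said only for gaps over 1.0 kcal/mol.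

The barriers at B3LYP-D3(BJ)/def2-SVP are 19.5 kcal/mol for the dimethoxymethyl member and 18.4 kcal/mol for the pentafluorophenyl member: the two lie 1.1 kcal/mol apart, and the pentafluorophenyl member has the lower barrier.

At ωB97M-V/def2-TZVP the barrier is 26.5 kcal/mol for the dimethoxymethyl member and 25.6 kcal/mol for the pentafluorophenyl member; at 0.9 kcal/mol apart the two are too close to call.

Going from B3LYP-D3(BJ)/def2-SVP to ωB97M-V/def2-TZVP, the barrier of the dimethoxymethyl member moves by +7.0 kcal/mol, that of the pentafluorophenyl member by +7.2 kcal/mol; with its sign, as the pentafluorophenyl member's barrier less the dimethoxymethyl member's, the gap reads -1.1 kcal/mol and then -0.9 kcal/mol: a move of 0.2 kcal/mol.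

With 75 pairs of 78 reactions of this class counted, a gap moves by 1.1 kcal/mol in the median where a barrier moves by 8.0 kcal/mol (sizes alone), and by 1.8 kcal/mol or less in eight pairs of ten; of the 58 pairs whose gap is called at B3LYP-D3(BJ)/def2-SVP, the order at ωB97M-V/def2-TZVP is the same in 45, the reverse in none and too close to call in 13; this pair is one of those counted.

As for a further pair of this class, the gap at B3LYP-D3(BJ)/def2-SVP stands for the gap at ωB97M-V/def2-TZVP, give or take 1.8 kcal/mol in eight cases of ten; against a gap's 1.1 kcal/mol, a barrier's own median move is 8.0 kcal/mol: twice as much or more; these numbers leave aside how near either level comes to the truth.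

Worked on this pair: a move of 0.2 kcal/mol, within the allowance of 1.8 kcal/mol; the pair's order, called at B3LYP-D3(BJ)/def2-SVP, comes too close to call at ωB97M-V/def2-TZVP.

How often such an estimate holds was counted on some computed cases of the class; for further cases it may hold less often.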